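Student: What does this ring do in `C[C@H:8]1[CH:5]=[C:3](c2cccc(Cl)c2)[CH2:1][N:4]=[N:6]1>>C/[CH:8]=[CH:5]/[C:3](c1cccc(Cl)c1)=[CH2:1].[N:4]#[N:6]`, how high is the barrier, and what does the transition state look like?

Tutor: The forecaster thought that the six-membered ring would split in a single concerted event into a conjugated diene and dinitrogen. The step drawn here, read from left to right, is a retro-Diels-Alder loss of dinitrogen from a 3,6-dihydropyridazine to a diene. Let us read the structures patiently before any number comes in. The reactant is a six-membered ring. Walking round it, one meets C1, N4, N6, C8, C5 and C3. The azo linkage is N4-N6, and C5 and C3 share the carbon-carbon double bond. Two bonds break, C8-N6 and C1-N4. C8-C5 and C3-C1 rise to double bonds, N4-N6 rises to a triple bond, and C5-C3 drops to a single bond.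

Now follow the forecaster, who had only these structures to go on. The forecaster reasoned that forming dinitrogen would make the step strongly downhill, and that this should pull the saddle point toward the reactant side. The forecaster argued that the two breaking bonds would differ. C1 is a methylene carbon next to C3, and C3 carries the chlorophenyl ring. The forecaster reasoned that double-bond character developing at C3-C1 could spread into that aryl ring, so C1-N4 should be the longer bond at the saddle point. C8 carries a methyl group. To the forecaster, that group would give only weak help, so C8-N6 should be the shorter of the two. The forecaster guessed a length for each bond and expected both to stop short of full cleavage. For the climb, the forecaster reasoned that the very strong nitrogen-nitrogen triple bond and the aryl conjugation of the forming diene should compensate for the bonding lost, and it guessed a figure for the barrier. The forecaster judged that such a saddle point would be central, with the nitrogen fragment still clearly bound.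

Now we can turn to the calculation, and energy comes first. Unless something else is named, an energy here is an electronic energy at ωB97M-V/def2-TZVP on geometries from B3LYP-D3(BJ)/def2-SVP in the gas phase, and a barrier is counted from the reactant at its lowest located minimum. For the two sides of the equation, the calculation gives a -35.4 kcal/mol reaction energy in electronic energy between the separate, relaxed molecules of the two sides at ωB97M-V/def2-TZVP//B3LYP-D3(BJ)/def2-SVP in the gas phase. The climb itself comes to a barrier of 12.3 kcal/mol in electronic energy above the reactant at its lowest located minimum at ωB97M-V/def2-TZVP//B3LYP-D3(BJ)/def2-SVP in the gas phase. The blind forecast of 28.0 kcal/mol for the barrier in electronic energy above the reactant at its lowest located minimum at ωB97M-V/def2-TZVP//B3LYP-D3(BJ)/def2-SVP in the gas phase lies 15.7 kcal/mol over the calculated value.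

Next comes the shape of the path. The path runs in one stage, and the saddle point on it has a single imaginary frequency of 513i cm-1. Take the bond at the methyl-bearing carbon. The path opens with a C8-N6 distance of 1.52 Å at the reactant end of the path. It then passes through a C8-N6 distance of 1.90 Å at the transition state. The forecast of 2.05 Å for C8-N6 is 0.15 Å longer than the calculated value and counts as a hit.

Now take the bond at the methylene carbon. Here the path opens with a C1-N4 distance of 1.50 Å at the reactant end of the path. It then passes through a C1-N4 distance of 1.76 Å at the transition state. The forecast of 2.15 Å for C1-N4 is 0.39 Å longer than the calculated value. Side by side, C8-N6 at the transition state, 1.90 Å, is longer than C1-N4, 1.76 Å. The blind forecast that C1-N4 would be the longer of the two does not hold.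

What remains is the look of the saddle point, and for that we need bonding and charge. The charges are IAO charges and the bond orders are of Wiberg's kind, in the IAO basis, at B3LYP-D3(BJ)/def2-SVP. The breaking bonds appear as C8-N6 with a bond order of 0.53 at the transition state and C1-N4 with a bond order of 0.64. The carbon skeleton and the nitrogen pair show C8-C5 with a bond order of 1.30, C3-C1 with a bond order of 1.22 and N4-N6 with a bond order of 2.34. The remaining ring bond is C5-C3 with a bond order of 1.51. The nitrogen atoms begin with a charge of -0.09 e on N4 at the reactant end of the path and a charge of -0.10 e on N6. At the saddle point they carry a charge of -0.06 e on N4 at the transition state and a charge of -0.08 e on N6.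

Progress along the two breaking bonds can be stated directly. C8-N6 stands at 42% of its change in bond order, and C1-N4 stands at 33% of its change in bond order. The two breaking bonds have made 38% of their change in bond order on average. The calculation also assigns a synchronicity of 0.88 at the transition state. Of the stretching of the two breaking bonds in the imaginary mode, C8-N6 makes up 51%. The blind forecast that the transition state would be central does not hold: the saddle point is early.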